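Start with the bonds in `C[C:2](C)=[N+:3]([O-])[O-].C1CC([CH:6]=[O:7])C1>>C[C:2](C)([N+:3](=O)[O-])[C@H:6](C1CCC1)[O-:7]`. You have one bond to make, C2-C6, and none to break. Beside it, C2-N3 drops to a single bond, C6-O7 drops to a single bond and one bond from N3 to oxygen rises to a double bond. As drawn, from left to right, this step is an addition of a nitronate to an aldehyde, the carbon-carbon step of the Henry reaction.

Now read the two partners atom by atom. C2 carries two methyl groups and is double-bonded to N3. N3 has a formal positive charge and carries two oxygens, each with a formal negative charge. C6 is the aldehyde carbon and O7 is its oxygen. The aldehyde also carries a four-membered ring. On the product side, C2 is bonded to two methyl groups, N3 and C6, and O7 has a formal negative charge.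

So what is open? How high is the saddle point between these two ends? From which zero do you count it? And does the number stay put when you change the level?

One convention comes first: what follows is electronic energy at ωB97M-V/def2-TZVP on geometries from B3LYP-D3(BJ)/ma-def2-SVP (with p functions on hydrogen) in a conductor-like polarizable continuum model of dimethyl sulfoxide, with each barrier counted from the separated molecules, wherever nothing else is named; the geometries were optimised in that medium too. How high, then? The calculation gives a barrier that comes to 2.0 kcal/mol in electronic energy above the separated molecules at ωB97M-V/def2-TZVP//B3LYP-D3(BJ)/ma-def2-SVP (with p functions on hydrogen) in a conductor-like polarizable continuum model of dimethyl sulfoxide.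

Is that the barrier? Your two partners also form a complex at the reactant end of the path, and that minimum is a starting point of its own. Take it as your zero, and the same saddle point has a barrier that comes to 8.3 kcal/mol in electronic energy above the complex of the two partners at ωB97M-V/def2-TZVP//B3LYP-D3(BJ)/ma-def2-SVP (with p functions on hydrogen) in a conductor-like polarizable continuum model of dimethyl sulfoxide.

How far apart do the two zeros lie? Go to the level of the geometries, where you find a barrier that comes to 2.0 kcal/mol in electronic energy above the separated molecules at B3LYP-D3(BJ)/ma-def2-SVP (with p functions on hydrogen) in a conductor-like polarizable continuum model of dimethyl sulfoxide. Counted from the complex of the two partners the barrier in electronic energy at B3LYP-D3(BJ)/ma-def2-SVP (with p functions on hydrogen) in a conductor-like polarizable continuum model of dimethyl sulfoxide is 5.9 kcal/mol higher than counted from the separated molecules. One caution: in a basis of this size each partner borrows the other's basis functions once the two are close, which lowers the complex and the transition state by a few kcal/mol against the separated molecules (basis-set superposition).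

Next question: the level. What does each one give? Level after level on the same structures (the saddle point and the minima on both sides, from B3LYP-D3(BJ)/ma-def2-SVP (with p functions on hydrogen)), the barrier in electronic energy above the separated molecules in a conductor-like polarizable continuum model of dimethyl sulfoxide reads 2.0 kcal/mol at B3LYP-D3(BJ)/ma-def2-SVP (with p functions on hydrogen), 2.3 kcal/mol at B3LYP-D3(BJ)/def2-TZVP, 2.5 kcal/mol at M06-2X/def2-TZVP, 3.0 kcal/mol at ωB97X-D/def2-TZVP and 2.0 kcal/mol at ωB97M-V/def2-TZVP.

The last thing to ask is where the step leads. The step ends on a reaction energy that comes to 2.3 kcal/mol in electronic energy between the minima at the two ends of the path at ωB97M-V/def2-TZVP//B3LYP-D3(BJ)/ma-def2-SVP (with p functions on hydrogen) in a conductor-like polarizable continuum model of dimethyl sulfoxide. The calculation also gives a reaction energy that comes to 5.9 kcal/mol in electronic energy between the minima at the two ends of the path at B3LYP-D3(BJ)/ma-def2-SVP (with p functions on hydrogen) in a conductor-like polarizable continuum model of dimethyl sulfoxide.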